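Begin with what the drawings alone can show. In `N#C[C:9]#[N+:4][O-:2]` a chain runs from O2 through N4 to C9. O2 carries the negative formal charge, N4 the positive one, and C9 carries a cyano group. In `CC(=O)/[CH:1]=[CH:6]/Cl` a double bond joins C1 and C6. C1 carries the acetyl group, C6 carries the chlorine, and each of the two also holds one hydrogen. The reacting ends of the chain are C9 and O2; the reacting atoms of the other molecule are C1 and C6. What can the drawings leave open? Which end goes to which carbon.

Two pairings exist, and both start from the same two molecules. On the path named acetyl-bearing carbon at oxygen, O2-C1 forms and C9-C6 forms: `N#C[C:9]#[N+:4][O-:2].CC(=O)/[CH:1]=[CH:6]/Cl>>CC(=O)[C@H:1]1[O:2][N:4]=[C:9](C#N)[C@@H:6]1Cl`. On the path named acetyl-bearing carbon at carbon, the partners are swapped, and C9-C1 forms and O2-C6 forms: `N#C[C:9]#[N+:4][O-:2].CC(=O)/[CH:1]=[CH:6]/Cl>>CC(=O)[C@H:1]1[C:9](C#N)=[N:4][O:2][C@@H:6]1Cl`. Each path forms two bonds. On each, C1-C6 drops to a single bond, and C9-N4 goes from the drawn triple bond to a double bond. In `CC(=O)[C@H:1]1[O:2][N:4]=[C:9](C#N)[C@@H:6]1Cl` C1 holds the acetyl group and the ring oxygen, and C6 holds the chlorine beside C9. In `CC(=O)[C@H:1]1[C:9](C#N)=[N:4][O:2][C@@H:6]1Cl` C6 holds the chlorine and the ring oxygen, and C1 holds the acetyl group beside C9.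

Three things have to be known. How far have the new bonds come at each transition state? How high is each barrier? Does one path stand apart from the other?

Start with the transition states, where the reacting atoms form a ring of five atoms on each path. Progress needs a gauge, and here it is the change in bond order: the bond orders are of Wiberg's kind, in the IAO basis, at B3LYP-D3(BJ)/def2-SVP. Take the acetyl-bearing carbon at oxygen path. C9-C6 has made 33% of its change in bond order at the transition state of the acetyl-bearing carbon at oxygen path, and O2-C1 has made 22% of its change in bond order. A sceptic asks for one figure for the pair as well: on average the two forming bonds stand at 27% of their change in bond order. Now the same question for the swapped pairing. C9-C1 has made 30% of its change in bond order at the transition state of the acetyl-bearing carbon at carbon path, and O2-C6 has made 23% of its change in bond order. For the pair, on average the two forming bonds stand at 26% of their change in bond order.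

Shares of bond change are one thing, heights another. Before any height can be compared, its terms have to be stated: unless something else is named, an energy here is an electronic energy at ωB97M-V/def2-TZVP on geometries from B3LYP-D3(BJ)/def2-SVP in the gas phase, and a barrier is counted from the separated molecules. How high, then, is each barrier? Set side by side, the barrier in electronic energy above the separated molecules at ωB97M-V/def2-TZVP//B3LYP-D3(BJ)/def2-SVP in the gas phase on the acetyl-bearing carbon at carbon path, 13.1 kcal/mol, and that on the acetyl-bearing carbon at oxygen path, 13.2 kcal/mol, are about the same. How wide is the gap between them? The barrier in electronic energy above the separated molecules at ωB97M-V/def2-TZVP//B3LYP-D3(BJ)/def2-SVP in the gas phase of the acetyl-bearing carbon at oxygen path and that of the acetyl-bearing carbon at carbon path lie 0.1 kcal/mol apart, which counts as about the same. The verdict on the fork comes next: the acetyl-bearing carbon at carbon path and the acetyl-bearing carbon at oxygen path lie too close to name a winner.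

What, then, can be said of the two saddle points beside each other? Take overall progress. The mean share of their change in bond order that the two forming bonds have made at the transition state of the acetyl-bearing carbon at carbon path, 26%, and that at the transition state of the acetyl-bearing carbon at oxygen path, 27%, are about the same. Where on the path do they stand? The transition state is early in both paths. How evenly do the two forming bonds advance? The synchronicity at the transition state of the acetyl-bearing carbon at carbon path, 0.87, is larger than that at the transition state of the acetyl-bearing carbon at oxygen path, 0.80. And what of the products? The reaction energy in electronic energy between the separate, relaxed molecules of the two sides at ωB97M-V/def2-TZVP//B3LYP-D3(BJ)/def2-SVP in the gas phase on the acetyl-bearing carbon at carbon path, -50.2 kcal/mol, is lower than that on the acetyl-bearing carbon at oxygen path, -48.0 kcal/mol. A sceptic asks for one further reading of the same pair of barriers: the barrier in electronic energy above the separated molecules at B3LYP-D3(BJ)/def2-SVP in the gas phase on the acetyl-bearing carbon at carbon path, 9.8 kcal/mol, and that on the acetyl-bearing carbon at oxygen path, 9.8 kcal/mol, are about the same.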